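`C[S@H+:7][Si-:9](c1cccc(F)c1)c1cccc(F)c1`

Start with what sits on the reacting atoms: a methyl group is on the sulfur S7, and two aryl rings are on the silicon Si9, each ring carrying one fluorine meta to the silicon. The step as drawn is `C[S@H+:7][Si-:9](c1cccc(F)c1)c1cccc(F)c1>>C[S:7][SiH:9](c1cccc(F)c1)c1cccc(F)c1`. The step drawn here, read from left to right, is a shift of a hydrogen from sulfur to silicon in the Lewis adduct of a silylene with a single thiol molecule, the second half of the insertion into the S-H bond, computed in the gas phase.

On the left stands one molecule, `C[SH+:7][Si-:9](c1cccc(F)c1)c1cccc(F)c1`, drawn with two formal charges: plus on S7 and minus on Si9. S7 has three bonds in this drawing, and H7 is bonded to it. Si9 carries no hydrogen here, and in a plain Lewis count it has a lone pair. The two charged atoms are neighbours, joined directly to each other. The labelled drawing also gives S7 a defined configuration, with its three different substituents and its lone pair.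

On the right stands one molecule again, `C[S:7][SiH:9](c1cccc(F)c1)c1cccc(F)c1`, drawn with no formal charge on any atom. Si9-H7 is the new bond on the product side, and S7-H7 is lost, so one bond forms and one breaks, and H7 is the only atom that changes its partner. Si9 has four bonds here and S7 has two. S7 has no configuration to mark on this side, and Si9 gets none either, as its two aryl rings are identical.

The class is one in which one molecule becomes another; the two reaction energies told here are taken between the reactant and the product, each at its lowest located minimum, as the product side's energy less the reactant side's; geometries, harmonic frequencies and energies are all computed at B3LYP-D3(BJ)/def2-SVP in the gas phase; 298.15 K, every species an ideal gas at 1 atm; the entropy term means minus the temperature times the entropy of the product side less that of the reactant side, so lost entropy shows as a plus. For this step the calculation gives a reaction energy of -46.8 kcal/mol in electronic energy and of -46.6 kcal/mol in free energy: its correction is +0.2 kcal/mol. As many molecules come out as went in, so free motion is neither won nor lost to speak of: the entropy term alone comes to +0.1 kcal/mol; the remaining +0.1 kcal/mol of the correction comes from zero-point energy and thermal enthalpy. Leaving the class aside and counting all 17,607 computed steps in which one molecule becomes another, none larger than 26 non-hydrogen atoms, the corrections centre on a median of +0.1 kcal/mol, with four in five between -1.6 kcal/mol and +3.1 kcal/mol; for a step whose class is not counted, that gives the rule by the count of molecules: the electronic reaction energy as it stands, margin 3.0 kcal/mol. Within the class, over 141 counted steps, the correction has its median at +1.3 kcal/mol; +0.5 kcal/mol to +2.2 kcal/mol holds four of five; this step's own correction lies under that range. With the class known, add 1.3 kcal/mol to a further step's electronic reaction energy to get the one in free energy, with a margin of 0.9 kcal/mol (how far that range reaches from its median: at least four in five of the counted steps stay within that margin); a margin here is on the correction alone, not on the reaction energy's own accuracy; a class whose margin is over half of its median (0.9 kcal/mol on 1.3 kcal/mol) settles the correction's sign in four cases of five and leaves its size between +0.5 kcal/mol and +2.2 kcal/mol: the sign carries over, the amount does not. Worked on this step, the rule by the count of molecules keeps -46.8 kcal/mol; the calculation has -46.6 kcal/mol; the two lie 0.2 kcal/mol apart, inside the count's margin of 3.0 kcal/mol. The class's rule on this step: -46.8 kcal/mol plus 1.3 kcal/mol gives -45.5 kcal/mol, which lies 1.1 kcal/mol from the computed -46.6 kcal/mol, outside the class's margin of 0.9 kcal/mol; here the rule by the count of molecules comes nearer.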